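`O[C:4]([C:2](=[O:1])[NH2:8])=[CH2:7]`

A hydroxyl group sits on C4, one carbon of a carbon-carbon double bond, and the other carbon of that double bond, C7, is a methylene end with two hydrogens. Next to C4 stands C2, the carbon of a primary amide, which holds the carbonyl oxygen O1 and the amino nitrogen N8. The step as drawn is `O[C:4]([C:2](=[O:1])[NH2:8])=[CH2:7]>>O[C:4](=[C:2]=[O:1])[CH2:7][NH2:8]`. Its class: steps of two public data sets, computed anew, in which bonds between the same elements form, break and change their order in the same pattern.

The reactant is an enol and an amide in one small molecule: the amide carbon is bonded directly to the enol carbon that bears the hydroxyl group. C7 lies two bonds from C2, through C4. Reactant and product are isomers, and neither carries a formal charge. The nitrogen N8 starts on C2 and ends on C7. The C2-N8 bond breaks and the new N8-C7 bond forms in the same step. C4-C7 drops to a single bond, and C2-C4 rises to a double bond. No hydrogen changes its place as drawn: N8 keeps its two hydrogens, C7 keeps its two, and the hydroxyl group remains on C4. C2-O1 is drawn as a double bond on both sides of the arrow. At the saddle point N8, C2, C4 and C7 form a ring of four atoms, and a bond that changes only in its computed order lies outside it. The product is a ketene: C2 now has two neighbours, C4 and O1, with a double bond to each, and C4 bears the hydroxyl group and an aminomethyl group, which ends in a primary amine.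

On geometries from B3LYP-D3(BJ)/def2-SVP throughout: electronic energies in the gas phase, with barriers from the minimum at the reactant end of the path. +0.1 kcal/mol: by so much this step's barrier moves from B3LYP/def2-SVP, 74.8 kcal/mol, to B3LYP-D3(BJ)/def2-SVP, 74.9 kcal/mol. In its class, 181 steps computed alike, the same change comes to -0.4 kcal/mol in the median and to between -1.1 kcal/mol and +0.1 kcal/mol in eight of ten: this step lies at the upper edge of that span. The class's median move, -0.4 kcal/mol, is small: what counts on a next step of this class computed alike is the allowance: the barrier at B3LYP/def2-SVP with the median added came within 0.7 kcal/mol of the barrier at B3LYP-D3(BJ)/def2-SVP in eight of ten or more of these steps. For this step the sum is 74.4 kcal/mol and the barrier at B3LYP-D3(BJ)/def2-SVP 74.9 kcal/mol: 0.5 kcal/mol apart, within the allowance; taken as it is, the barrier at B3LYP/def2-SVP misses that at B3LYP-D3(BJ)/def2-SVP by 0.1 kcal/mol; this step is one of the 181 steps counted.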